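Which bonds have to be made and which have to be broken in `CC/[N:1]=[C:4](\C1OCCO1)[N:3](C)[C:7](C)=O>>CC[N:1](/[C:4](C1OCCO1)=[N:3]/C)[C:7](C)=O`? C7-N1 forms and C7-N3 breaks.

The step drawn here, read from left to right, is a 1,3-shift of an acyl group between the two nitrogens of an amidine.

What does the reactant consist of? Its amidine unit is open-chain: a carbon, C4, joined to two nitrogens, N1 and N3. This unit stands in no ring.

What does each nitrogen carry at the start? N1 bears an ethyl group and is joined to C4 by a double bond. N3 has three single bonds: one to C4, one to a methyl group and one to C7.

What is C7? It is the carbonyl carbon of an acetyl group. It bears a methyl group and a doubly bonded oxygen, and N3 is its third neighbour. The bonds from C7 to that methyl group and to that oxygen are drawn alike on both sides of the reaction.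

What is the third substituent on C4? It is a dioxolane ring of five atoms, two oxygens and three carbons. The ring is attached to C4 through the carbon that lies between its two oxygens, and it is drawn alike on both sides.

What is new in the product? C7-N1 is the new bond, N3-C4 rises to a double bond and C4-N1 drops to a single bond. N1 now bears the ethyl group, the acetyl group and C4, all through single bonds. N3 now bears the methyl group and C4.

Geometries from B3LYP-D3(BJ)/def2-SVP; on them electronic energies in the gas phase, barriers from the reactant at its lowest located minimum. This step's barrier is 29.5 kcal/mol at B3LYP-D3(BJ)/def2-SVP and 31.2 kcal/mol at ωB97M-V/def2-TZVP: it moves by +1.7 kcal/mol. In its class, 49 steps computed alike, the same change comes to +1.4 kcal/mol in the median and to between +0.8 kcal/mol and +2.0 kcal/mol in eight of ten: this step lies inside that span. For a next step of this class computed alike: add the class's median to the barrier at B3LYP-D3(BJ)/def2-SVP and allow for 0.6 kcal/mol: in eight of ten or more of these steps the sum lay that near the barrier at ωB97M-V/def2-TZVP. For this step too the sum came within the allowance: 30.9 kcal/mol, 0.3 kcal/mol from its barrier at ωB97M-V/def2-TZVP; with nothing added the two barriers lie 1.7 kcal/mol apart; this step is itself among the 49 steps counted.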